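The forecaster could see the structures, the bonds that change, the level and the medium; it could see no number from the calculation. The reaction as drawn: `[N:6](Cc1n(cnc1)C)(CCC[CH2:7][Br:1])[C@H]1[C@@H]([C@@H]2C([C@H](C1)C2)(C)C)C>>[C@H]12C[C@H](C1(C)C)C[C@H]([C@@H]2C)[N+:6]1(CCC[CH2:7]1)Cc1cncn1C.[Br-:1]`. In kind, the step is a cyclisation in which an amine expels bromide from its own chain.

Reading the drawing: in the reactant N6 carries three carbon groups, namely the bicyclic substituent, the methylimidazole arm and the four-carbon chain that ends in C7 and bromine. The product holds a new five-membered ring around a positively charged nitrogen with four carbon neighbours, next to a free bromide ion. N6-C7 forms and C7-Br1 breaks.

Now the forecaster's reasoning. The forecaster reasoned that charge would separate in the gas phase with nothing to stabilise it. It expected a late transition state, with the carbon-bromine bond well stretched and the new nitrogen-carbon bond fairly short. The forecaster reasoned that the tether would hold the nitrogen close to its target and lower the cost. It thought five-membered closure would be a favourable mode and bromide a good leaving group. It also expected the polarizable framework and the methylimidazole ring to help stabilise the developing charges. The forecaster argued that the substituents on N6 would raise the energy of forming a quaternary centre and make the lone pair less accessible. From that balance the forecaster guessed a value for the barrier and a length for each changing bond at the saddle point.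

Then the calculation. Both energies and geometries stem from a neural network potential named OrbMol v2. Counting starts at the reactant-side minimum, in gas-phase free energy (298 K and 1 atm, Grimme's treatment of low modes).

For this ring closure the calculation gives a barrier of 29.9 kcal/mol. The blind forecast of 21.0 kcal/mol for the barrier came out 8.9 kcal/mol too low. Next comes a reaction energy of 14.6 kcal/mol, between the path's two minima, with the products together as an ion pair. The path was followed from a single initial conformer.

Now to how far the bonds have come. GFN2-xTB yielded the bond orders, of Wiberg's kind. The two bonds stand at N6-C7 with a bond order of 0.31 in the transition structure and C7-Br1 with a bond order of 0.55.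

Lengths next. Take the bond to bromide: the optimised structures give C7-Br1 measuring 1.95 Å at the path's reactant end and C7-Br1 at 2.50 Å at the transition state. The guess of 2.55 Å for C7-Br1 was 0.05 Å too long. On the nitrogen side the geometries have an N6-C7 separation of 1.53 Å in the path's last minimum and N6-C7 at 2.07 Å at the saddle. The guess of 2.05 Å for N6-C7 turned out 0.02 Å too short. The potential imitates ωB97M-V/def2-TZVPD. The uphill reaction energy belongs to the gas phase. A polar solvent stabilises the ammonium and bromide ions, and there such a ring closure runs downhill.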